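`COC(=O)[C:1]1=[C:4](c2ccccn2)[C@H:8]2O[C@@H:7]1[CH:9]=[CH:2]2`

Start with what the drawing gives you. C1 carries the ester group, and its double-bond partner C4 carries a pyridyl ring. C1 is joined to the bridgehead C7, C4 is joined to the bridgehead C8, and an oxygen bridges C7 and C8. The second double bond of the ring system is C2-C9, with C2 on C8 and C9 on C7. Here is the step: `COC(=O)[C:1]1=[C:4](c2ccccn2)[C@H:8]2O[C@@H:7]1[CH:9]=[CH:2]2>>COC(=O)[C:1]#[C:4]c1ccccn1.o1[cH:8][cH:2][cH:9][cH:7]1`.

The step drawn here, read from left to right, is a retro-Diels-Alder loss of an alkyne from a 7-oxanorbornadiene to a furan.

Which bonds are involved? C8-C4 and C7-C1 break. C1-C4 rises to a triple bond. C8-C2 and C9-C7 gain double-bond character, and C2-C9 drops to a single bond.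

What would you expect from these structures alone? The forecaster reasoned that breaking two carbon-carbon bonds at once would be costly, and it expected the barrier to carry that cost. It judged that the transition state would come late, with both breaking bonds already long. The forecaster argued that negative charge should settle on C1, where the ester group could delocalize it. It concluded that C7-C1 would lengthen first and that C8-C4 would lag behind. The forecaster assumed that no intermediate would form, so the step should pass a single transition state.

Now let us follow the path in the calculation, and you need two conventions for that. First, unless something else is named, an energy here is an electronic energy at B3LYP-D3(BJ)/def2-SVP in the gas phase, and a barrier is counted from the minimum at the reactant end of the path. Second, the charges are IAO charges and the bond orders are of Wiberg's kind, in the IAO basis.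

Where does the transition state lie? The transition state lies at 44% of the stretch of the path in which the bonds change. The climb to that saddle point comes out as a barrier of 36.3 kcal/mol in electronic energy above the minimum at the reactant end of the path at B3LYP-D3(BJ)/def2-SVP in the gas phase. Beside it stands a barrier of 41.8 kcal/mol in electronic energy above the minimum at the reactant end of the path at ωB97M-V/def2-TZVP//B3LYP-D3(BJ)/def2-SVP in the gas phase. The blind forecast of 30.0 kcal/mol for the barrier in electronic energy above the minimum at the reactant end of the path at B3LYP-D3(BJ)/def2-SVP in the gas phase came out 6.3 kcal/mol too low.

How far have the bonds come at the saddle point? The blind forecast that the transition state would be late holds: judged by how far the bond changes have come, the transition state is late.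

Do C7-C1 and C8-C4 change together or one after the other? The forecast that C7-C1 would change before C8-C4 along the path does not hold: along the path C7-C1 and C8-C4 change together. At the saddle point itself, C7-C1 and C8-C4 are about equally far along at the transition state. C7-C1 is half changed at 35% of the stretch of the path in which the bonds change, and C8-C4 is half changed at 36% of that stretch. The blind forecast that the path would run in one stage holds: along the path the bonds change in one stage.

Keep your eye on C8-C4 and C7-C1 as you go on along the path. At 49% of the stretch of the path in which the bonds change the electronic energy at B3LYP-D3(BJ)/def2-SVP in the gas phase is 35.9 kcal/mol above the minimum at the reactant end of the path, with C8-C4 at 2.26 Å (bond order 0.27), C7-C1 at 2.28 Å (0.26). For the same two bonds, at 98% of that stretch the energy is 27.6 kcal/mol, with C8-C4 at 2.73 Å (bond order 0.05), C7-C1 at 2.77 Å (0.05).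

The point at 98% of that stretch is not the path's end: its energy stands 11.1 kcal/mol above the minimum at the product end of the path. The calculation gives a 16.5 kcal/mol reaction energy in electronic energy between the minima at the two ends of the path at B3LYP-D3(BJ)/def2-SVP in the gas phase.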